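`Cl/[CH:5]=[CH:8]/[CH:3]=[CH2:2].O=C/[CH:7]=[CH:6]/C(F)(F)F`

Both reactions start from the same diene, `[CH2:2]=[CH:3]/[CH:8]=[CH:5]/Cl`, which has a chlorine on its terminal carbon C5 and an unsubstituted methylene end at C2. The dienophile in each case is an alkene with a formyl group on C7, and C6 carries the group that varies: a trifluoromethyl group in `O=C/[CH:7]=[CH:6]/C(F)(F)F` and a chlorine in `O=C/[CH:7]=[CH:6]/Cl`. Two bonds form, C2-C6 and C5-C7, and the reacting atoms make a ring of six atoms in an exo transition state, with the formyl group s-cis to the C6-C7 double bond, in both members. The one change sits directly on C6, an atom that gains a bond.

From these structures the forecaster reasoned that the trifluoromethyl group would pull electron density through the sigma framework and would lower the dienophile's empty orbital beyond what the aldehyde does. It expected chlorine to withdraw as well; its lone pairs would donate into the double bond and would partly cancel that activation. The forecaster expected a penalty from the size of the trifluoromethyl group at C6 and thought it would weigh less than the electronic effect. The forecaster concluded that the trifluoromethyl member would have the lower barrier and would lie below the other by a definite gap.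

The level is ωB97M-V/def2-TZVP//B3LYP-D3(BJ)/def2-SVP in the gas phase and the energies are given in electronic energy, unless something else is named; a barrier is counted from the separated molecules. On the direction of the effect, the blind forecast that the trifluoromethyl member would have the lower barrier holds: the barrier in electronic energy above the separated molecules at ωB97M-V/def2-TZVP//B3LYP-D3(BJ)/def2-SVP in the gas phase for the trifluoromethyl member, 14.0 kcal/mol, is lower than that for the chloro member, 18.3 kcal/mol. The blind forecast of 1.5 kcal/mol for the gap by which the trifluoromethyl member would lie below the other, both barriers taken in electronic energy above the separated molecules at ωB97M-V/def2-TZVP//B3LYP-D3(BJ)/def2-SVP in the gas phase, came out 2.8 kcal/mol too small. Set side by side in the calculation, the barrier in electronic energy above the separated molecules at ωB97M-V/def2-TZVP//B3LYP-D3(BJ)/def2-SVP in the gas phase of the chloro member lies 4.3 kcal/mol above that of the trifluoromethyl member.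

What happens at the reacting carbons in each transition state? By bond order is meant the Wiberg bond order in the IAO basis, by charge the IAO charge, at B3LYP-D3(BJ)/def2-SVP. Along the path, the transition state is early in both members. The bond to ask about next is C2-C6, the one that closes at the carbon bearing the varied group, and beside it stands C5-C7. Member by member, C2-C6 is further along than C5-C7 at the transition state of the trifluoromethyl member, and at the transition state of the chloro member, C5-C7 is less advanced than C2-C6. Across the pair, the two members are about the same in the share of its change in bond order that C2-C6 has made, the share of its change in bond order that C5-C7 has made, the charge on C2, the charge on C5 and the charge on C7, all at the transition state.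

The remaining reacting atom is C6, the carbon that holds the varied group. The charge on C6 at the transition state of the trifluoromethyl member, -0.15 e, is more negative than that at the transition state of the chloro member, -0.09 e.

Each product is a six-membered carbocycle in which C3-C8 rises to a double bond, while C2-C3, C8-C5 and C6-C7 drop to single bonds. The reaction energy in electronic energy between the separate, relaxed molecules of the two sides at ωB97M-V/def2-TZVP//B3LYP-D3(BJ)/def2-SVP in the gas phase for the chloro member, -46.2 kcal/mol, is higher than that for the trifluoromethyl member, -48.0 kcal/mol.

Finally, the barrier in electronic energy above the separated molecules at B3LYP-D3(BJ)/def2-SVP in the gas phase for the chloro member, 10.8 kcal/mol, is higher than that for the trifluoromethyl member, 5.7 kcal/mol.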